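`[F:1][C:9][F:7].CC(C)(Cl)[C:3]#[CH:6]`

C9 carries two fluorine atoms, F1 and F7, and no other substituent. C6 is the terminal alkyne carbon and bears a hydrogen. C3, the inner alkyne carbon, is bonded to a saturated carbon that holds two methyl groups and a chlorine atom. Nothing else stands next to the reacting atoms. The reaction as drawn is `[F:1][C:9][F:7].CC(C)(Cl)[C:3]#[CH:6]>>CC(C)(Cl)[C:3]1=[CH:6][C@@:9]1([F:1])[F:7]`.

What changes between the two sides? On the right, C9 is bonded to both C6 and C3, so C9-C6 and C9-C3 are new bonds. C6 and C3 share a triple bond on the left and a double bond on the right. The carbon with the chlorine stays on C3, and both fluorines stay on C9. The product contains a three-membered ring. The step drawn here, read from left to right, is an addition of a singlet carbene to an alkyne (a cyclopropene forms).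

How high is the saddle point between these two sides? A barrier needs a convention before it has a value. Here, what follows is electronic energy at ωB97M-V/def2-TZVP on geometries from B3LYP-D3(BJ)/def2-SVP in the gas phase wherever nothing else is named, with each barrier counted from the separated molecules. For this saddle point the calculation arrives at a barrier of 12.0 kcal/mol in electronic energy above the separated molecules at ωB97M-V/def2-TZVP//B3LYP-D3(BJ)/def2-SVP in the gas phase.

Does that value stay put when the energy is evaluated at other levels? Four levels stand side by side for this saddle point. Keeping the structures of the saddle point and of the minima on both sides as B3LYP-D3(BJ)/def2-SVP gave them, the barrier in electronic energy above the separated molecules in the gas phase is 5.6 kcal/mol at B3LYP-D3(BJ)/def2-SVP, 8.5 kcal/mol at B3LYP/6-31G(d), 4.4 kcal/mol at B3LYP-D3(BJ)/6-31G(d) and 12.0 kcal/mol at ωB97M-V/def2-TZVP.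

Which way do the levels move from the one that supplied the geometries? Two of them can be read against it. For one of them, set against B3LYP-D3(BJ)/def2-SVP, B3LYP/6-31G(d)//B3LYP-D3(BJ)/def2-SVP raises the barrier, counted from the separated molecules, by 2.9 kcal/mol, both in electronic energy in the gas phase. For the other, set against B3LYP-D3(BJ)/def2-SVP, B3LYP-D3(BJ)/6-31G(d)//B3LYP-D3(BJ)/def2-SVP lowers the barrier, counted from the separated molecules, by 1.2 kcal/mol, both in electronic energy in the gas phase.

Does the barrier stay in place when a continuum medium surrounds the molecules? Each of two solvents comes here in two continuum models. Take the first solvent. Going from the gas phase to a conductor-like polarizable continuum model of acetonitrile at B3LYP-D3(BJ)/def2-SVP, in electronic energy, raises the barrier, counted from the separated molecules, by 1.5 kcal/mol, while going from the gas phase to the SMD (solvation model based on density) continuum model of acetonitrile at B3LYP-D3(BJ)/def2-SVP, in electronic energy, moves the barrier, counted from the separated molecules, by 0.5 kcal/mol, which counts as about the same. Take the second solvent. Going from the gas phase to a conductor-like polarizable continuum model of toluene at B3LYP-D3(BJ)/def2-SVP, in electronic energy, moves the barrier, counted from the separated molecules, by 0.9 kcal/mol, which counts as about the same, while going from the gas phase to the SMD (solvation model based on density) continuum model of toluene at B3LYP-D3(BJ)/def2-SVP, in electronic energy, lowers the barrier, counted from the separated molecules, by 1.4 kcal/mol.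

Where does the step lead, once the ring has closed? The path shows a reaction energy of -53.9 kcal/mol in electronic energy between the minima at the two ends of the path at B3LYP-D3(BJ)/def2-SVP in the gas phase. The step has a reaction energy of -49.3 kcal/mol in electronic energy between the minima at the two ends of the path at ωB97M-V/def2-TZVP//B3LYP-D3(BJ)/def2-SVP in the gas phase.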